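How high is the barrier of this step, and which of its several numbers should I quote?

Look first at the drawing: `c1ccc(O[C@@H]2C[C@@H:5]3[CH:6]=[CH:7][C@H:9]2[N:8]=[N:2]3)cc1>>c1ccc(O[C@@H]2C[CH:5]=[CH:6][CH:7]=[CH:9]2)cc1.[N:2]#[N:8]`. C5 carries N2 and stands next to a methylene group, while C9 carries N8 and stands next to the carbon that bears the phenoxy group. Between C5 and C9 lie C6 and C7, joined by a double bond. The step drawn here, read from left to right, is a retro-Diels-Alder loss of dinitrogen from the bridged adduct of an azine and an alkene or allene. Reading the two sides against each other, C5-N2 and N8-C9 break, and N2 and N8 leave as dinitrogen, where N2-N8 rises to a triple bond. In the carbon ring, C5-C6 and C9-C7 rise to double bonds, and C7-C6 drops to a single bond.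

Now, what might someone guess from these structures alone? The forecaster reasoned that the barrier should stay below what the release of an ordinary alkene would need, because the departing fragment would be dinitrogen and the new diene would enjoy conjugation. It reasoned that the step should release plenty of energy through relief in the bicyclic skeleton, a nitrogen-nitrogen triple bond and a conjugated diene.

Let us turn to the calculation, and fix the terms of the count. Unless the sentence names something else, read every energy as electronic energy at ωB97M-V/def2-TZVP on geometries from B3LYP-D3(BJ)/def2-SVP in the gas phase and every barrier as measured from the reactant at its lowest located minimum. The saddle point lies at a 9.9 kcal/mol barrier at ωB97M-V/def2-TZVP//B3LYP-D3(BJ)/def2-SVP in the gas phase, in electronic energy, above the reactant at its lowest located minimum. On the height of the climb, the blind forecast of 24.0 kcal/mol for the barrier in electronic energy above the reactant at its lowest located minimum at ωB97M-V/def2-TZVP//B3LYP-D3(BJ)/def2-SVP in the gas phase came out 14.1 kcal/mol too high.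

What happens when you change the kind of energy? Next on the ladder comes an 8.1 kcal/mol barrier at ωB97M-V/def2-TZVP//B3LYP-D3(BJ)/def2-SVP in the gas phase, in electronic energy with zero-point energy, above the reactant at its lowest located minimum. Enthalpy gives an 8.3 kcal/mol barrier at ωB97M-V/def2-TZVP//B3LYP-D3(BJ)/def2-SVP in the gas phase, in enthalpy, above the reactant at its lowest located minimum. The free energy enters with a 7.8 kcal/mol barrier at ωB97M-V/def2-TZVP//B3LYP-D3(BJ)/def2-SVP in the gas phase, in free energy (harmonic, 1 atm), above the reactant at its lowest located minimum. The standard state of a free energy for a dissolved species is the reference concentration to which that free energy is referred. With that reference, the calculation has a 7.8 kcal/mol barrier at ωB97M-V/def2-TZVP//B3LYP-D3(BJ)/def2-SVP in the gas phase, in free energy (harmonic, 1 M), above the reactant at its lowest located minimum. The treatment of low modes brings a 7.9 kcal/mol barrier at ωB97M-V/def2-TZVP//B3LYP-D3(BJ)/def2-SVP in the gas phase, in free energy (low modes after Grimme, 1 atm), above the reactant at its lowest located minimum. Its counterpart at the reference concentration is a 7.9 kcal/mol barrier at ωB97M-V/def2-TZVP//B3LYP-D3(BJ)/def2-SVP in the gas phase, in free energy (low modes after Grimme, 1 M), above the reactant at its lowest located minimum.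

And where does the count start? Taken from the end of the path itself, the climb is a 9.9 kcal/mol barrier at ωB97M-V/def2-TZVP//B3LYP-D3(BJ)/def2-SVP in the gas phase, in electronic energy, above the minimum at the reactant end of the path.

Where does the step lead? The path ends with a -38.9 kcal/mol reaction energy at ωB97M-V/def2-TZVP//B3LYP-D3(BJ)/def2-SVP in the gas phase, in electronic energy, between the minima at the two ends of the path. The step has a -37.5 kcal/mol reaction energy at ωB97M-V/def2-TZVP//B3LYP-D3(BJ)/def2-SVP in the gas phase, in electronic energy, between the separate, relaxed molecules of the two sides. The calculation also holds a -36.9 kcal/mol reaction energy at B3LYP-D3(BJ)/def2-SVP in the gas phase, in electronic energy, between the minima at the two ends of the path. The blind forecast of -45.0 kcal/mol for the reaction energy in electronic energy between the separate, relaxed molecules of the two sides at ωB97M-V/def2-TZVP//B3LYP-D3(BJ)/def2-SVP in the gas phase came out 7.5 kcal/mol too low.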